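Look first at what hangs on the reacting atoms. The aldehyde `C[CH:1]=O` has a carbonyl carbon, C1, that carries a methyl group, a doubly bonded oxygen and the hydrogen H1. Its partner `[H]/[N:9]=C(/C)OC` has a nitrogen, N9, doubly bonded to a carbon that bears a methyl group and a methoxy group; N9 also holds the hydrogen H9. With labels the whole step is `C[CH:1]=O.CO/C(C)=[N:9]\[H]>>CO/C(C)=[N:9]/[C:1](C)=O.[H][H]`. What must happen? N9-C1 forms and H9-H1 forms, while C1-H1 breaks and N9-H9 breaks. The products are `CO/C(C)=N/C(C)=O` and `[H][H]`. The four reacting atoms make a ring of four atoms at the transition state.

What would you say with only these drawings in hand? The forecaster reasoned that a four-centre exchange of this kind should be costly, because H1 would have to leave a strong bond as a hydride while H9 would leave as a proton. It thought that the methyl and methoxy groups would ease this little, and it expected no help from a catalyst or a polar medium. The forecaster therefore expected a barrier beyond thermal reach. On the sequence, the forecaster pictured H1 as the most mobile atom, so that the two hydrogens should close up first and the bond from nitrogen to carbon should come afterwards. It reasoned that the hydrogens and the heavy atoms would move in two separate stages over one saddle point. The forecaster judged that the bonds should be roughly midway at the saddle, and it guessed a central transition state.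

Now walk the path from the reactant end. Two conventions before any number: the level is B3LYP-D3(BJ)/def2-SVP in the gas phase and the energies are given in electronic energy, unless something else is named; a barrier is counted from the complex of the two partners, and bond orders are Wiberg bond orders in the IAO basis.

Where do the atoms stand a good way below the top? Keep your eye on the nitrogen and the carbonyl carbon, and then on the two hydrogens: at 25% of the stretch of the path in which the bonds change the electronic energy at B3LYP-D3(BJ)/def2-SVP in the gas phase is 16.6 kcal/mol above the complex of the two partners, with H9-H1 at 2.44 Å (bond order 0.00), N9-C1 at 1.81 Å (0.45), C1-H1 at 1.13 Å (0.88), N9-H9 at 1.02 Å (0.89).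

Which bond moves ahead of which? For the nitrogen-carbon bond, N9-C1 reaches half of its change at 36% of the stretch of the path in which the bonds change. For the hydrogen pair, H9-H1 reaches half of its change at 82% of that stretch. The sequence: the blind forecast that H9-H1 would change before N9-C1 along the path does not hold: along the path N9-C1 changes before H9-H1. The forecast that the path would run in two stages does not hold: the path has a single stage.

Where is the top of the hill? In the calculation the transition state comes at 76% of the stretch of the path in which the bonds change. As to its character, the blind forecast that the transition state would be central holds: judged by how far the bond changes have come, the transition state is central.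

How high is it? The path's own summit corresponds to a barrier of 61.5 kcal/mol in electronic energy above the complex of the two partners at B3LYP-D3(BJ)/def2-SVP in the gas phase. A single-point energy on the same geometries yields a barrier of 68.9 kcal/mol in electronic energy above the complex of the two partners at ωB97M-V/def2-TZVP//B3LYP-D3(BJ)/def2-SVP in the gas phase. On the height, the blind forecast of 60.0 kcal/mol for the barrier in electronic energy above the complex of the two partners at B3LYP-D3(BJ)/def2-SVP in the gas phase was 1.5 kcal/mol too low, which counts as a hit.

Finally, look at the product end and ask what remains of the two old bonds to hydrogen and how close the two hydrogens have come: at 99% of the stretch of the path in which the bonds change the electronic energy at B3LYP-D3(BJ)/def2-SVP in the gas phase is 22.4 kcal/mol above the complex of the two partners, with H9-H1 at 0.79 Å (bond order 0.90), N9-C1 at 1.45 Å (1.02), C1-H1 at 2.35 Å (0.00), N9-H9 at 1.76 Å (0.07).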